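Start with what sits on the reacting atoms in the drawing: `CO[C:5]1=[C:4](OC)[C@H:7](OC)[C:1]1=O>>CO[C:5](/[C:4](OC)=[CH:7]/OC)=[C:1]=O`. What do you see on the left? You see a four-membered ring of carbons: C1, C5, C4 and C7. C1 carries the carbonyl oxygen. C5 and C4 share the ring's double bond, and each of them carries a methoxy group. C7 carries a methoxy group as well, plus one hydrogen; it is the one saturated carbon of the ring, and it is a stereocentre as drawn. Three of the four ring carbons therefore bear a methoxy group, and the carbonyl carbon bears none.

Now look at the right-hand side. Where has the ring gone? C1 and C7 stand apart, and the carbons now form an open chain that runs C7, C4, C5, C1 and ends at the carbonyl oxygen. Nothing has been added and nothing has left, so the two sides are isomers. What has become of C1? It is the middle carbon of a ketene unit, double-bonded to its oxygen on one side and to C5 on the other. C7 keeps its hydrogen and its methoxy group, and it is now an alkene carbon with a drawn double-bond geometry. Which bonds have to change? C1-C7 breaks. C1-C5 rises to a double bond. C4-C7 rises to a double bond. C5-C4 drops to a single bond. Each methoxy group stays on the carbon that held it in the ring, and the carbonyl oxygen stays on C1. This is a ring opening within one molecule. How much does it cost to pull this ring open?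

Energies are electronic, at B3LYP-D3(BJ)/def2-SVP; the barrier is counted from the minimum at the reactant end of the path; each number in a solvent rests on single points at the gas-phase geometries and is set against the gas phase; 0.5 kcal/mol or less counts as about the same. For this ring opening the calculation finds a barrier of 23.6 kcal/mol in the gas phase. For acetonitrile, the conductor-like model raises the barrier by 1.5 kcal/mol; SMD raises it by 1.9 kcal/mol. For toluene, the conductor-like model raises the barrier by 0.8 kcal/mol; SMD raises it by 1.3 kcal/mol. Of the two solvents in the conductor-like model, acetonitrile gives the higher barrier, by 0.7 kcal/mol. Charges are IAO charges. The labelled atoms are C1, the carbonyl carbon, C5 and C4, the carbons of the drawn ring double bond, and C7, the saturated carbon; at them C1-C7 breaks, C1-C5 rises to a double bond, C4-C7 rises to a double bond and C5-C4 drops to a single bond. At the transition state the labelled atoms bear about as much charge, signs aside, as at the reactant end of the path. Of every 100 steps computed alike whose labelled atoms bear about as much charge, signs aside, at the transition state, acetonitrile in the conductor-like model lowers the barrier in 51, leaves it about the same in 33 and raises it in 16: this step is one of the 16 with the higher barrier; in SMD acetonitrile raises this step's barrier.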